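`C[Si](C)(C)[N:3]=[N+:1]=[N-:7].CC(=O)[C:5](C)=[CH2:4]`

On one side, the nitrogen N3 carries the trimethylsilyl group: a silicon atom with three methyl groups, bonded directly to the reacting nitrogen. This molecule is trimethylsilyl azide, `C[Si](C)(C)[N:3]=[N+:1]=[N-:7]`, a chain of three nitrogens, N3, N1 and N7, in which N1 bears a formal positive charge, N7 bears a formal negative charge, and N7 carries no substituent. On the other side, C5 carries a methyl group and an acetyl group, whose carbonyl carbon is bonded directly to C5, while C4 is a methylene end with two hydrogens. This molecule is a methyl ketone with an isopropenyl group, `CC(=O)[C:5](C)=[CH2:4]`, and its carbon-carbon double bond stands next to the carbonyl group. The reaction as drawn is `C[Si](C)(C)[N:3]=[N+:1]=[N-:7].CC(=O)[C:5](C)=[CH2:4]>>CC(=O)[C@:5]1(C)[N:3]([Si](C)(C)C)[N:1]=[N:7][CH2:4]1`. Two new bonds join the molecules: N3-C5 forms between the silylated nitrogen and the substituted alkene carbon, and N7-C4 forms between the terminal nitrogen and the methylene end. In the same step, N3-N1 drops to a single bond and C5-C4 drops to a single bond. N1-N7 is drawn as a double bond on both sides of the arrow, and the product carries no formal charges. N3, N1, N7, C4 and C5 make up a five-membered ring, so the product, `CC(=O)[C@:5]1(C)[N:3]([Si](C)(C)C)[N:1]=[N:7][CH2:4]1`, is a triazoline. In it the trimethylsilyl group stays on N3, now a ring nitrogen bonded to N1 and C5. C5 is a quaternary ring carbon and a stereocentre, holding the methyl group, the acetyl group, N3 and C4. C4 is a ring methylene between C5 and N7, and the acetyl group stands outside the ring as a substituent on C5. As drawn, this reaction is a 1,3-dipolar cycloaddition of an azide to an alkene; a card of that class is counted over 47 such reactions that we have computed ourselves, each with a path that joins its two ends; all of them are computed here along the path that bonds the substituted carbon of the alkene to the substituted nitrogen of the azide, and pair an azide with a 1,1-disubstituted alkene. The level is ωB97M-V/def2-TZVP//B3LYP-D3(BJ)/def2-SVP in the gas phase, the energies are electronic, and a barrier counts from the separated molecules. From 16.1 kcal/mol to 21.1 kcal/mol run the middle eight tenths of the card's barriers; the median of all is 18.1 kcal/mol. As an estimate for a member left out, the median of the others has a mean absolute error of 2.1 kcal/mol; for 57% of the members it lies within two kcal/mol. For this reaction the estimate, the median of the other members, is 18.1 kcal/mol. Its calculated barrier is 19.0 kcal/mol. Among the card's barriers this one lies inside the span that holds eight of ten. The estimate is 0.9 kcal/mol too low; this miss is smaller than the card's mean error, 2.1 kcal/mol. At the saddle point, for N3-C5 the card's middle eight tenths run from 2.15 Å to 2.27 Å, the card's estimate is 2.20 Å, the calculated length 2.15 Å; for N7-C4 the card's middle eight tenths run from 1.99 Å to 2.12 Å, the card's estimate is 2.06 Å, the calculated length 1.98 Å. As judged by how far its bonds have changed, the saddle point is central.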